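What is in hand before a single number? The drawing: `FC(F)(F)[C:7]#[N+:1][O-:3].C[C:5](c1ccncc1)=[CH2:9]>>C[C@:5]1(c2ccncc2)[O:3][N:1]=[C:7](C(F)(F)F)[CH2:9]1`. C7 carries the trifluoromethyl group and is triply bonded to N1, which carries O3 with its negative charge. In the alkene, C5 carries a methyl group and a pyridine ring, and C9 is a bare methylene end. Two bonds form, C7-C9 and O3-C5, while C9-C5 drops to a single bond and C7-N1 to a double bond. So O3, N1, C7, C9 and C5 end up in one ring of five atoms. The step drawn here, read from left to right, is a 1,3-dipolar cycloaddition of a nitrile oxide to an alkene.

The drawing leaves two things open. How high is the saddle point between the two sides? And how far does that height depend on the level of theory? The saddle point and the minima on both sides were optimised at B3LYP-D3(BJ)/def2-SVP in the gas phase, and every other level here is a single point on those geometries.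

One convention first: unless something else is named, an energy here is an electronic energy at B3LYP-D3(BJ)/def2-SVP in the gas phase and a barrier is counted from the separated molecules.

What does each change of level do to the barrier? The level to check to begin with shares its basis set with the geometry's own level. From B3LYP-D3(BJ)/def2-SVP to B3LYP/def2-SVP//B3LYP-D3(BJ)/def2-SVP the barrier, counted from the separated molecules, rises by 7.3 kcal/mol; both barriers are in electronic energy in the gas phase. The next one keeps the name of the geometry's level and changes the basis set. From B3LYP-D3(BJ)/def2-SVP to B3LYP-D3(BJ)/def2-TZVP//B3LYP-D3(BJ)/def2-SVP the barrier, counted from the separated molecules, rises by 3.2 kcal/mol; both barriers are in electronic energy in the gas phase. The third changes both the functional and the basis set. From B3LYP-D3(BJ)/def2-SVP to M06-2X/6-311+G(d,p)//B3LYP-D3(BJ)/def2-SVP the barrier, counted from the separated molecules, rises by 5.2 kcal/mol; both barriers are in electronic energy in the gas phase.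

Shifts alone leave the heights themselves unstated. What are they, in the same order of levels? One set of structures, the saddle point and the minima on both sides as optimised at B3LYP-D3(BJ)/def2-SVP, gives a barrier in electronic energy above the separated molecules in the gas phase of 3.6 kcal/mol at B3LYP-D3(BJ)/def2-SVP, 10.9 kcal/mol at B3LYP/def2-SVP, 6.8 kcal/mol at B3LYP-D3(BJ)/def2-TZVP and 8.8 kcal/mol at M06-2X/6-311+G(d,p).

What of the other end of the path, the energy between the two sides? The calculation arrives at a -49.4 kcal/mol reaction energy at B3LYP-D3(BJ)/def2-SVP in the gas phase, in electronic energy, between the separate, relaxed molecules of the two sides. Next in the same order comes a -42.8 kcal/mol reaction energy at B3LYP/def2-SVP//B3LYP-D3(BJ)/def2-SVP in the gas phase, in electronic energy, between the separate, relaxed molecules of the two sides. The change of basis set brings a -45.1 kcal/mol reaction energy at B3LYP-D3(BJ)/def2-TZVP//B3LYP-D3(BJ)/def2-SVP in the gas phase, in electronic energy, between the separate, relaxed molecules of the two sides. The third change brings a -57.8 kcal/mol reaction energy at M06-2X/6-311+G(d,p)//B3LYP-D3(BJ)/def2-SVP in the gas phase, in electronic energy, between the separate, relaxed molecules of the two sides.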